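Student: If you only have the drawn structures of this ring closure, how high a barrier would you guess, and how does that guess compare with the calculation?

Tutor: Let us begin with what the forecaster could see. It had the open chain `C/[N:5]=[C:1](/O)[C:6](N)=[CH2:7]` and the ring `C[N:5]1[CH2:7][C:6](N)=[C:1]1O`, the list of bonds that change, and the method and medium to be used. It saw no energy, no length and no bond order from the calculation.

Read the structures as it did. In the chain, N5 is doubly bonded to C1, C1 carries the hydroxyl group and is singly bonded to C6, and C6 carries the amino group and is doubly bonded to the methylene end C7. N5 also bears a methyl group. In the product C7-N5 forms, so a ring of four atoms closes, made of N5, C7, C6 and C1. C6-C7 drops to a single bond, C1-C6 rises to a double bond, and C1-N5 drops to a single bond.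

The forecaster reasoned that such a closure would run against the natural direction of the process. It thought the product should lie above the reactant in energy, and that the transition state would have to carry part of that cost. The forecaster argued that the amino and hydroxyl groups would stabilise the open chain through delocalisation, and that bringing the two ends of the chain near each other should cost that delocalisation. From an energy-consuming closure the forecaster inferred that the transition state should look like the product. It therefore expected the distance between N5 and C7 to be close to bonding range already. On these arguments it guessed a barrier, a position for the transition state and a length for the new bond.

Now the calculation, geometry to begin with. The saddle point has C7-N5 at 2.08 Å at the transition state, and the closed ring has C7-N5 at 1.51 Å at the product end of the path. For what comes next, the charges are IAO charges and the bond orders are of Wiberg's kind, in the IAO basis, at B3LYP-D3(BJ)/def2-SVP. The calculation gives a bond order of 0.59 for C7-N5 at the transition state, and C7-N5 has covered 59% of the way to its product bond order. Around the ring it gives a bond order of 1.26 for C6-C7, a bond order of 1.43 for C1-C6 and a bond order of 1.26 for C1-N5. As for the course of the change, along the path the bonds change in one stage.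

Then the energies: what follows is electronic energy at M06-2X/def2-TZVP on geometries from B3LYP-D3(BJ)/def2-SVP in the gas phase wherever nothing else is named, with each barrier counted from the minimum at the reactant end of the path. The calculation gives a reaction energy of 28.9 kcal/mol in electronic energy between the minima at the two ends of the path at M06-2X/def2-TZVP//B3LYP-D3(BJ)/def2-SVP in the gas phase. For the climb it gives a 67.1 kcal/mol barrier in electronic energy above the minimum at the reactant end of the path at M06-2X/def2-TZVP//B3LYP-D3(BJ)/def2-SVP in the gas phase.

Now go through the guesses item by item. On the length of the new bond, the blind forecast of 2.05 Å for C7-N5 at the transition state came out 0.03 Å too short, which counts as a hit. On where the saddle point lies along the path, the blind forecast that the transition state would be late does not hold: the transition state is central. On the height of the climb, the blind forecast of 44.0 kcal/mol for the barrier in electronic energy above the minimum at the reactant end of the path at M06-2X/def2-TZVP//B3LYP-D3(BJ)/def2-SVP in the gas phase came out 23.1 kcal/mol too low.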